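`C=CC[N:8]=[N+:6]=[N-:2].FC(F)(F)OC[C:9]#[CH:4]>>C=CC[n:8]1[n:6][n:2][cH:4][c:9]1COC(F)(F)F`

`C=CC[N:8]=[N+:6]=[N-:2].COCC[C:9]#[CH:4]>>C=CC[n:8]1[n:6][n:2][cH:4][c:9]1CCOC`

The two reactions drawn here belong to one class: read from left to right, each is a 1,3-dipolar cycloaddition of an azide to an alkyne.

Both the trifluoromethoxy member and the methoxymethyl member start from the same azide, allyl azide, in which a methylene group joins a terminal carbon-carbon double bond to the nitrogen chain N8, N6, N2; N6 carries the positive formal charge and N2 the negative one. The partner in each is a terminal alkyne: C4 bears the hydrogen, and C9 bears a methylene group. In both reactions two bonds form, N8-C9 and N2-C4, and no bond breaks as drawn. N8, N6, N2, C4 and C9 thereby close into a ring of five atoms, a triazole, in which C9-C4 remains a bond between ring atoms. The allyl double bond takes no part in the drawn change and stays in the products. The one group that is changed stands on the methylene carbon attached to C9: the trifluoromethoxy member has a trifluoromethoxy group there, joined through its oxygen, and the methoxymethyl member has a methoxymethyl group, joined through its carbon. This group sits one atom away from C9, an atom that gains a bond, and stands on no reacting atom itself. Each product is a neutral triazole with the allyl group on N8 and the chain on the neighbouring C9, while C4 keeps its hydrogen and N6 and N2 carry no substituent.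

The geometries come from B3LYP-D3(BJ)/def2-SVP for both kinds of energy, the harmonic frequencies from the same level; at 1.0 kcal/mol or less a gap counts as too close to call; both members' barriers are counted from the separated molecules; the level and the medium stay the same throughout: B3LYP-D3(BJ)/def2-SVP, in the gas phase; 298.15 K and 1 atm, ideal gas, are the conditions of the free energies; from two separated molecules a barrier in free energy also counts the free motion that is lost when the two move as one at the saddle point, which the electronic energy leaves out.

In electronic energy, the trifluoromethoxy member has a barrier of 9.2 kcal/mol and the methoxymethyl member one of 13.2 kcal/mol; the gap is 4.0 kcal/mol, and the lower barrier is the trifluoromethoxy member's.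

The trifluoromethoxy member comes to a barrier of 23.7 kcal/mol in free energy, the methoxymethyl member to one of 26.8 kcal/mol; the trifluoromethoxy member's is the lower by 3.1 kcal/mol.

The change from electronic energy to free energy moves the trifluoromethoxy member's barrier by +14.5 kcal/mol and the methoxymethyl member's by +13.6 kcal/mol; the gap, the methoxymethyl member's barrier less the trifluoromethoxy member's, goes from +4.0 kcal/mol to +3.1 kcal/mol: a move of 0.9 kcal/mol.

For the 420 pairs counted in this class, which 327 reactions make up, the same change of the kind of energy moves a barrier by 12.5 kcal/mol in the median and a pair's gap by 0.5 kcal/mol, sizes without sign; eight of ten gaps move by 1.0 kcal/mol or less; counted over the 226 pairs whose gap is called in electronic energy: the same order in free energy in 165, the other order in 3, too close to call in 58; this pair is among those counted.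

Turning to a further pair of the class, carry the gap over from electronic energy to free energy unchanged and allow 1.0 kcal/mol, which covers eight cases of ten; a single barrier is another matter: its median move, 12.5 kcal/mol, is at least twice the gap's, 0.5 kcal/mol; how true the harmonic treatment is lies outside these numbers.

For this pair the gap's move is 0.9 kcal/mol: within the 1.0 kcal/mol that covers eight cases of ten; the order of the two holds, with the trifluoromethoxy member the lower in electronic energy as in free energy.

How often such an estimate holds was counted on some computed cases of the class; for further cases it may hold less often.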